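`C=C(C)/[CH:6]=[CH:3]/[C:4](C)=[O:9]`

Which groups sit on the reacting atoms of this ketone? C4 carries a methyl group and the carbonyl oxygen O9, C6 carries an isopropenyl group, and C3 and C6 each carry one hydrogen: `C=C(C)/[CH:6]=[CH:3]/[C:4](C)=[O:9]>>C=C(C)[CH:6]1[C:4]2(C)[O:9][CH:3]21`. In this step a carbon-carbon bond forms, a carbon-oxygen bond forms, a carbon-carbon double bond becomes a single bond and a carbon-oxygen double bond becomes a single bond; the steps of its class, steps that start from one molecule, taken from a public data set and computed anew, all share this pattern of bonds between the same elements. In the steps of one class the same bonds change and the same ones share an atom; the members have at most 9 non-hydrogen atoms. Now read the chain atom by atom, as you would at the board. The carbonyl carbon C4 is joined by a single bond to C3, C3 is doubly bonded to C6, and C6 is joined to the central carbon of the isopropenyl group. Which bonds change? C4 and C6, both attached to C3 in the reactant, become bonded: C4-C6 forms. O9 becomes bonded to C3 as well: C3-O9 forms. C6-C3 drops to a single bond, and C4-O9 drops to a single bond. At the saddle point the reacting atoms form a ring of four atoms. And what do you get? The product has a three-membered carbon ring and a three-membered ring with O9 in it, and these two rings share the C3-C4 bond. C4 now bears the methyl group and no multiple bond, and O9 is an ether oxygen bridging C3 and C4. Geometries from B3LYP-D3(BJ)/def2-SVP; on them electronic energies in the gas phase, barriers from the minimum at the reactant end of the path. From B3LYP-D3(BJ)/def2-SVP to ωB97M-V/def2-TZVP this step's barrier goes from 78.4 kcal/mol to 76.5 kcal/mol: by -1.9 kcal/mol. For that change the class's median is -2.7 kcal/mol over 118 steps computed alike; eight of ten lie between -4.7 kcal/mol and -1.2 kcal/mol; this step lies inside that span. In eight of ten or more of these steps the class's median, added to the barrier at B3LYP-D3(BJ)/def2-SVP, gave the barrier at ωB97M-V/def2-TZVP to within 2.0 kcal/mol: on a next step of the class computed alike allow for that much. On this step itself the barrier at B3LYP-D3(BJ)/def2-SVP lies 1.9 kcal/mol from the one at ωB97M-V/def2-TZVP; the median added brings it to 75.7 kcal/mol, 0.8 kcal/mol away: within the allowance. This step is one of the 118 steps counted.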